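`c1cc(/[C:3](=[CH:5]/[CH:8]=[CH2:6])[CH:4]=[CH2:1])ccn1`

Start with what hangs where. A pyridine ring is joined, through the ring carbon opposite its nitrogen, to C3, and C3 is an inner carbon of an open chain of six carbons. On one side of C3 stands C4, which carries the methylene end C1 through a double bond. On the other side stands C5, doubly bonded to C3 and joined to C8, and C8 carries the second methylene end, C6, through a double bond. The reaction as drawn is `c1cc(/[C:3](=[CH:5]/[CH:8]=[CH2:6])[CH:4]=[CH2:1])ccn1>>c1cc([C:3]2=[CH:4][CH2:1][CH2:6][CH:8]=[CH:5]2)ccn1`.

Read along the chain and you have a triene: three double bonds in a row, C4-C1, C5-C3 and C6-C8, each separated from its neighbour by one single bond. As drawn, C4 and C8 stand on the same side of the double bond C5-C3, and the pyridine ring stands opposite C8. The two methylene ends are the free ends of the chain, and joining C1 to C6 closes a ring of six carbons, so this is an electrocyclic ring closure. No hydrogen moves, no atom takes a formal charge, and the pyridine ring keeps all its bonds and stays on C3. In the product, C1 and C6 are neighbouring methylene carbons in the new ring. The two double bonds of the product stand at C3-C4 and C8-C5, linked by the single bond C5-C3, so the new ring is a cyclohexadiene with the pyridine ring on an inner diene carbon. Overall the chain trades one double bond for one new carbon-carbon single bond.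

How high is the barrier to this closure?

Each number in a solvent rests on single points at the gas-phase geometries, in electronic energy at B3LYP-D3(BJ)/def2-SVP, and is set against the gas phase; the barrier is counted from the minimum at the reactant end of the path; up to 0.5 kcal/mol counts as about the same. The calculation gives this ring closure a barrier of 24.6 kcal/mol in the gas phase. In acetonitrile the conductor-like model lowers the barrier by 0.8 kcal/mol and SMD lowers it by 1.5 kcal/mol. In toluene the conductor-like model lowers the barrier by 0.4 kcal/mol and SMD lowers it by 1.0 kcal/mol: the first counts as about the same as in the gas phase. In the conductor-like model the barrier comes out about the same in acetonitrile and in toluene: 0.4 kcal/mol apart. Charges are IAO charges. The labelled atoms are the chain carbons C1, C4, C3, C5, C8 and C6 as drawn, and at them C6-C1 forms, C3-C4 and C8-C5 rise to double bonds, and C6-C8, C5-C3 and C4-C1 drop to single bonds. At the transition state the labelled atoms bear about as much charge, signs aside, as at the reactant end of the path. Of every 100 steps computed alike whose labelled atoms bear about as much charge, signs aside, at the transition state, acetonitrile in the conductor-like model lowers the barrier in 51, leaves it about the same in 33 and raises it in 16: this step is one of the 51 with the lower barrier; in SMD acetonitrile lowers this step's barrier.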